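`FC(F)(F)[C:1]([CH:5]=[CH2:9])=[CH2:8].c1cc(C[CH:2]=[O:4])ccn1`

Six atoms make up the ring in which the bonds change: C1, C5, C9, C2, O4 and C8. What has to be known before anything else is how they are joined, and the drawn reaction of the trifluoromethyl member says it: `FC(F)(F)[C:1]([CH:5]=[CH2:9])=[CH2:8].c1cc(C[CH:2]=[O:4])ccn1>>FC(F)(F)[C:1]1=[CH:5][CH2:9][C@@H:2](Cc2ccncc2)[O:4][CH2:8]1`. Four of the six, C8, C1, C5 and C9, form a chain in the diene, drawn with a double bond between C8 and C1 and another between C5 and C9. The other two, C2 and O4, are the carbonyl carbon and oxygen of the aldehyde `O=CCc1ccncc1`.

Which bonds have to change? C9-C2 is a new bond, and C8-O4 is a new bond; these two close the ring. Inside it, C5-C1 rises to a double bond. C9-C5 drops to a single bond, C1-C8 drops to a single bond, and C2-O4 drops to a single bond. The product of this member, `FC(F)(F)[C:1]1=[CH:5][CH2:9][C@@H:2](Cc2ccncc2)[O:4][CH2:8]1`, has a ring of six atoms as drawn, with the oxygen between C2 and C8 and the double bond between C1 and C5.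

All of that is shared by the series. The aldehyde is one and the same throughout: C2 carries a hydrogen and a methylene group tied to a pyridine ring, at the carbon opposite the ring nitrogen.

What differs, then? Only the group on C1 of the diene. The four dienes are `C=CC(=C)C(F)(F)F` with the trifluoromethyl group, `C=CC(=C)C` with the methyl group, `C=CC(=C)F` with the fluoro group and `C=CC(=C)Cl` with the chloro group.

Where does that group sit relative to the reacting atoms? It stands on C1, an atom of the ring itself. Neither new bond ends at C1. Its neighbour C8 takes O4, and C9, reached through C5, takes C2.

The drawings allow one grouping. In the fluoro and chloro members a single halogen atom stands on C1. In the methyl and trifluoromethyl members a carbon atom stands there, carrying three hydrogens in one case and three fluorines in the other. The ring size and the atoms that take up the new bonds are common to all four.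

What must a number settle that a drawing leaves open? Three things: how high the barrier stands for each member, what the transition state looks like, and which other quantity moves from member to member along with the barrier. Before any energy can be read, its terms have to be fixed: what follows is electronic energy at ωB97M-V/def2-TZVP on geometries from B3LYP-D3(BJ)/def2-SVP in the gas phase, with each barrier counted from the separated molecules, wherever nothing else is named. Each member's transition state is the exo one; the endo paths are not compared here.

How high is the climb for each diene, and do the two members with a halogen on C1 stand side by side, and the two with a carbon there? In rising order of the barrier in electronic energy above the separated molecules at ωB97M-V/def2-TZVP//B3LYP-D3(BJ)/def2-SVP in the gas phase: the trifluoromethyl member, 22.7 kcal/mol; the chloro member, 25.8 kcal/mol, and the methyl member, 25.8 kcal/mol, about the same; the fluoro member, 27.8 kcal/mol. The width of the whole set deserves a statement of its own, and the calculation gives a range of 5.1 kcal/mol between the lowest and the highest value of the barrier in electronic energy above the separated molecules at ωB97M-V/def2-TZVP//B3LYP-D3(BJ)/def2-SVP in the gas phase in the series. Beside it stands a range of 4.5 kcal/mol between the lowest and the highest value of the barrier in electronic energy above the separated molecules at B3LYP-D3(BJ)/def2-SVP in the gas phase in the series.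

A barrier is one number per member. What does the structure at the top of the climb look like? Start with the bond next to the varied group, and ask whether its length moves from member to member. In rising order of the length of C8-O4 at the transition state: the trifluoromethyl member, 1.99 Å; the chloro member, 2.03 Å, and the fluoro member, 2.05 Å, and the methyl member, 2.06 Å, about the same.

What of C9-C2, the other new bond? The optimised structures have a C9-C2 distance of 2.08 Å at the transition state of the trifluoromethyl member and a C9-C2 distance of 2.05 Å at the transition state of the methyl member. The remaining pair has a C9-C2 distance of 2.03 Å at the transition state of the fluoro member and a C9-C2 distance of 2.06 Å at the transition state of the chloro member.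

Lengths are one measure of a bond in the making. Bond order is another, and it needs a definition: by bond order is meant the Wiberg bond order in the IAO basis, at B3LYP-D3(BJ)/def2-SVP. Where on the path does the saddle point stand? Here the transition state is central in all four members.

How far has each new bond come, member by member? C9-C2 has made 45% of its change in bond order at the transition state of the trifluoromethyl member, and C8-O4 has made 38% of its change in bond order. With the methyl group on C1, C9-C2 has made 47% of its change in bond order at the transition state of the methyl member, and C8-O4 has made 35% of its change in bond order. With the fluoro group on C1, C9-C2 has made 49% of its change in bond order at the transition state of the fluoro member, and C8-O4 has made 37% of its change in bond order. With the chloro group on C1, C9-C2 has made 47% of its change in bond order at the transition state of the chloro member, and C8-O4 has made 37% of its change in bond order.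

One quantity is still open, and it belongs to the two ends of the reaction and to neither saddle point nor bond: each diene and the aldehyde give their own ring, and that whole change has an energy of its own. In rising order of the reaction energy in electronic energy between the separate, relaxed molecules of the two sides at ωB97M-V/def2-TZVP//B3LYP-D3(BJ)/def2-SVP in the gas phase: the trifluoromethyl member, -31.5 kcal/mol; the methyl member, -29.9 kcal/mol, and the chloro member, -29.7 kcal/mol, about the same; the fluoro member, -27.5 kcal/mol.

Does the reaction energy go along with the barrier here?

Among the four members, in every pair that differs in both, the lower barrier in electronic energy above the separated molecules at ωB97M-V/def2-TZVP//B3LYP-D3(BJ)/def2-SVP in the gas phase goes with the lower reaction energy between the separate, relaxed molecules of the two sides.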